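The forecaster had the two structures, the bonds that change, the level, the medium and the question asked, and of the calculation it saw no number. Nothing in those structures states how far apart the reacting atoms stand at the saddle point, how far each bond has come there, or how high the barrier lies. The step as drawn is `c1ccc([N+:8](=[CH2:7])[O-:1])cc1.C[C:4]#[C:2]C=O>>C[C:4]1=[C:2](C=O)[O:1][N:8](c2ccccc2)[CH2:7]1`. The step drawn here, read from left to right, is a 1,3-dipolar cycloaddition of a nitrone to an alkyne. Partner A is `[CH2:7]=[N+:8]([O-:1])c1ccccc1`, which bears O1, C7 and N8, and partner B is `C[C:4]#[C:2]C=O`, which bears C2 and C4.

The drawing itself can be read without any computation. N8 bears the phenyl ring, O1 and the methylene carbon C7. The triple bond runs between C4, which bears the methyl group, and C2, which bears the formyl group. Two bonds form, C7-C4 and O1-C2, and a ring of five atoms closes through C7, C4, C2, O1 and N8. C7-N8 drops to a single bond. C4 and C2 stay joined in the product by the double bond of that ring.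

From these structures the forecaster reasoned that the phenyl group on N8 and the unsubstituted methylene end would make partner A a good nucleophile through C7, mistaking that carbon for the nucleophilic end, which in a nitrone is the oxygen. It reasoned that the aldehyde would lower the acceptor orbital of partner B and polarize the triple bond, so that C4 should be the electrophilic position. Pairing C7 with C4 was expected to carry the bond-making, and the forecaster expected O1-C2 to trail it at a longer distance. The forecaster argued that an alkyne would be a poorer partner than an alkene because its triple bond would have to bend. It reasoned that bringing two molecules together should carry an entropic penalty. The forecaster judged that the strong acceptor and the simple nitrone should still keep the barrier accessible. It reasoned that the pi bonds of an alkyne would be short and stiff and that the forming bonds should still be long relative to their final lengths. The forecaster inferred that the transition state should sit early on the path, with the ring only partly closed and the new double bond not yet established. From all this the forecaster inferred a value for the barrier and a value for each of the two forming bonds.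

The calculation locates a saddle point with a single imaginary frequency of 400i cm-1. The path has a single stage. For the carbon-carbon contact, the optimised structure has C7-C4 at 2.04 Å at the transition state, set against C7-C4 at 1.51 Å at the product end of the path. The blind forecast of 2.20 Å for C7-C4 at the transition state turned out 0.16 Å too long. The carbon-oxygen contact in the same structure has O1-C2 at 2.36 Å, set against O1-C2 at 1.37 Å at the product end of the path. The blind forecast of 2.45 Å for O1-C2 at the transition state turned out 0.09 Å too long, which counts as a hit.

One convention applies from here on: by bond order is meant the Wiberg bond order in the IAO basis, by charge the IAO charge, at B3LYP-D3(BJ)/def2-SVP. The two contacts carry a bond order of 0.43 for C7-C4 at the transition state and a bond order of 0.20 for O1-C2. Inside the two partners the same structure has a bond order of 1.31 for C7-N8, a bond order of 2.36 for C4-C2 and a bond order of 1.29 for N8-O1. How far have the new bonds come? C7-C4 has covered 41% of the way to its product bond order, and O1-C2 has covered 18% of the way to its product bond order. On average the two forming bonds stand at 30% of their change in bond order. On the position of the saddle point along the path, the blind forecast that the transition state would be early holds: this is an early transition state. Along the path C7-C4 changes before O1-C2. In the motion across the saddle point, the two contacts take part in these proportions: of the stretching of the two forming bonds in the imaginary mode, C7-C4 makes up 91%.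

What passes between the two molecules at this point? Partner A has given up 0.11 e of charge at the transition state, and partner B has taken up 0.11 e of charge at the transition state. The frontier orbitals of the separate molecules give the matching comparison: the gap from the HOMO of partner A to the LUMO of partner B at B3LYP-D3(BJ)/def2-SVP, 4.3 eV, is smaller than the gap from the HOMO of partner B to the LUMO of partner A at B3LYP-D3(BJ)/def2-SVP, 5.8 eV.

The remaining questions concern energy. Unless something else is named, an energy here is a free energy (low modes after Grimme, 1 atm) at ωB97M-V/def2-TZVP on geometries from B3LYP-D3(BJ)/def2-SVP in the gas phase and a barrier is counted from the separated molecules. Reshaping the two molecules has its price: the electronic distortion energy of partner A at B3LYP-D3(BJ)/def2-SVP in the gas phase, 10.7 kcal/mol, and that of partner B, 10.7 kcal/mol, are about the same. Set beside that price stands an electronic interaction energy of -20.0 kcal/mol between the two distorted partners at the transition state at B3LYP-D3(BJ)/def2-SVP in the gas phase. For the step from end to end, the calculation has a reaction energy of -35.5 kcal/mol at ωB97M-V/def2-TZVP//B3LYP-D3(BJ)/def2-SVP in the gas phase, in free energy (low modes after Grimme, 1 atm), between the separate, relaxed molecules of the two sides.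

How high, then, is the barrier? With the saddle point and the minima on both sides kept as optimised at B3LYP-D3(BJ)/def2-SVP, the barrier in free energy (low modes after Grimme, 1 atm) above the separated molecules in the gas phase comes to 16.6 kcal/mol at B3LYP-D3(BJ)/def2-SVP, 24.3 kcal/mol at M06-2X/def2-TZVP, 19.1 kcal/mol at PBE0-D3(BJ)/def2-TZVP, 19.8 kcal/mol at ωB97X-D/def2-SVP and 23.3 kcal/mol at ωB97M-V/def2-TZVP. The blind forecast of 24.0 kcal/mol for the barrier in free energy (low modes after Grimme, 1 atm) above the separated molecules at ωB97M-V/def2-TZVP//B3LYP-D3(BJ)/def2-SVP in the gas phase turned out 0.7 kcal/mol too high, which counts as a hit.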